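For the bonds to be made and broken, read the labels in the reaction as drawn: `n1(S(=O)(=O)C(C)C)c(N)nc2ccc(cc21)/C(c1cc(Cl)ccc1)=C/[C:8]#[CH:1].c1(OC)ccc([N:5]=[N+:6]=[N-:4])cc1>>CC(S(=O)(n1c(N)nc2c1cc(/C(=C/[c:8]1[n:4][n:6][n:5]([cH:1]1)-c1ccc(cc1)OC)c1cc(ccc1)Cl)cc2)=O)C`. You can see that two bonds form, C1-N5 and C8-N4, and that none breaks. Now look at what sits on those atoms. C1 is the terminal alkyne carbon and carries the hydrogen. Its neighbour C8 carries the alkene, which bears a chlorophenyl ring and the fused ring system with the sulfonyl and amino groups. On the azide, N5 carries the methoxyphenyl ring, N6 is the central nitrogen and N4 is the terminal one.

As drawn, the step is a cycloaddition of an azide to a terminal alkyne that gives the 1,4-triazole. Both energies and geometries were obtained with the neural network potential OrbMol v2. The potential imitates ωB97M-V with def2-TZVPD. A small network taught on like steps at the potential's target DFT level corrected both geometries and energies.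

What should you ask of this step? Which of the two new bonds is the tighter at the saddle point? In the calculation, C8-N4 at the transition state, 2.19 Å, is longer than C1-N5, 2.10 Å. Lengths alone give you only part of the answer, and you also need a word on terms: bond orders (Wiberg) and charges were taken from GFN2-xTB. How much bonding do the two new contacts carry? The transition state shows a bond order of 0.25 for C1-N5 at the saddle and a bond order of 0.25 for C8-N4. And what about the multiple bonds of the reactants? The alkyne pair shows a bond order of 2.50 for C1-C8 at the saddle point. The azide chain shows a bond order of 1.44 for N5-N6 and a bond order of 2.09 for N6-N4. Which partner gives electrons here? On that count, the substrate has given up electron density at the transition state, and the anisyl azide has taken up electron density at the transition state. Compare the new ring, which has a C1-N5 length of 1.35 Å at the end of the path and a C8-N4 distance of 1.37 Å at the end of the path.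

Now turn to the energies.

For what comes next, gas-phase electronic energy is meant, counted from the partners' complex. How high is the climb? The computed step has a barrier that comes to 23.8 kcal/mol. And where does the step finish? The triazole side comes out with a reaction energy of -69.1 kcal/mol between the minima at either end. The barrier counts from a single conformer and arrangement of the partners, and a lower one may exist.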